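The forecaster thought of a ring giving up one of its carbons on seeing `COC(OC)[C:9]1=[C:1](c2ccccc2)[O:4][C:10](=[O:3])[C:8]1=[O:6]>>COC(OC)[C:9]([C:1](c1ccccc1)=[O:4])=[C:8]=[O:6].[C-:10]#[O+:3]`.

The step drawn here, read from left to right, is a loss of carbon monoxide from a furan-2,3-dione to an alpha-oxoketene.

What does the drawing hold? The ring has five members: C9, C1, O4, C10 and C8. A phenyl group stands on C1 and a dimethoxymethyl group stands on C9. C10 carries the carbonyl oxygen O3, and C8 carries the carbonyl oxygen O6. Two bonds break, O4-C10 and C10-C8, and both run to C10. C10 leaves with O3 as carbon monoxide. In the open fragment, O4-C1 rises to a double bond, C8-C9 rises to a double bond, and C9-C1 drops to a single bond, while in the carbon monoxide C10-O3 rises to a triple bond. C8 and O6 become the ketene unit of `COC(OC)C(=C=O)C(=O)c1ccccc1`.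

How high should the barrier be? The forecaster reasoned that the closed ring would have to loosen a good deal before either new pi bond could form. It judged that moderate heating would be enough to open this ring, and it inferred a barrier from that.

How far should each bond stretch at the saddle point? The forecaster reasoned that C10-C8 would be a weak link between two carbonyl carbons. It expected that bond to be stretched a long way, letting the system around C9 and C8 reorganize toward the ketene. The forecaster argued that the ester-type bond O4-C10 would have some lone-pair stabilization and would stretch only moderately.

What should the saddle point look like as a whole? The forecaster pictured one bond largely broken and the other partly broken, with the ketene not yet formed. It concluded that the transition state would be central, roughly midway between ring and open products.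

Now to the calculation, and to the height of the climb. Energies are given in free energy (harmonic, 1 atm) at ωB97M-V/def2-TZVP//B3LYP-D3(BJ)/def2-SVP in the gas phase, unless something else is named, and a barrier is counted from the reactant at its lowest located minimum. The computed path from the ring to the open fragments passes over a 27.7 kcal/mol barrier in free energy (harmonic, 1 atm) above the reactant at its lowest located minimum at ωB97M-V/def2-TZVP//B3LYP-D3(BJ)/def2-SVP in the gas phase. The blind forecast of 29.0 kcal/mol for the barrier in free energy (harmonic, 1 atm) above the reactant at its lowest located minimum at ωB97M-V/def2-TZVP//B3LYP-D3(BJ)/def2-SVP in the gas phase was 1.3 kcal/mol too high, which counts as a hit. The balance of the whole step is a reaction energy in free energy (harmonic, 1 atm) between the separate, relaxed molecules of the two sides at ωB97M-V/def2-TZVP//B3LYP-D3(BJ)/def2-SVP in the gas phase that comes to -0.6 kcal/mol. How many stages does the path have? The path runs in one stage.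

Next come the two bonds to the departing carbon, taken one at a time. The optimised structures have O4-C10 measuring 1.39 Å at the reactant end of the path and O4-C10 measuring 2.08 Å at the transition state. The forecast of 1.70 Å for O4-C10 was 0.38 Å too short.

On the carbon-carbon side, the computed path has C10-C8 measuring 1.55 Å at the reactant end of the path and C10-C8 measuring 2.13 Å at the transition state. The forecast of 2.10 Å for C10-C8 was 0.03 Å too short, which counts as a hit.

What has happened in the rest of the molecule by the time the saddle point is reached? Bond orders are Wiberg bond orders in the IAO basis and charges are IAO charges, at B3LYP-D3(BJ)/def2-SVP. Among the atoms that stay behind in the open fragment, the structure has an O4-C1 bond order of 1.58 at the transition state, a C8-C9 bond order of 1.41 and a C9-C1 bond order of 1.18. On the two carbonyl units, the same structure has a C10-O3 bond order of 2.39 and a C8-O6 bond order of 1.99.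

And where do the charges stand? The departing carbon carries 0.47 e on C10 at the reactant end of the path and then 0.25 e on C10 at the transition state. Its neighbour in the ring oxygen position carries -0.32 e on O4 at the reactant end of the path and then -0.41 e on O4 at the transition state. Its carbon neighbour carries 0.29 e on C8 at the reactant end of the path and then 0.44 e on C8 at the transition state.

That leaves the last question, how far the two breaking bonds have come. The bond order of O4-C10 at the transition state, 0.24, is smaller than that of C10-C8, 0.32. Along the whole path, O4-C10 has made 76% of its change in bond order at the transition state, and C10-C8 has made 64% of its change in bond order. On average the two breaking bonds stand at 70% of their change in bond order, with a synchronicity of 0.91 at the transition state. The blind forecast that the transition state would be central does not hold: this is a late transition state.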